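Start with the ring of six reacting atoms in which the bonds change, and read them off the step as drawn: `C1CO[B:7]([CH2:3][CH:5]=[CH2:4])O1.c1coc([CH:1]=[O:6])n1>>c1coc([C@H:1]([CH2:4][CH:5]=[CH2:3])[O:6][B:7]2OCCO2)n1`. On the left stand two molecules, `C=CCB1OCCO1` and `O=Cc1ncco1`; on the right stands one, `C=CC[C@H](OB1OCCO1)c1ncco1`. The step drawn here, read from left to right, is an allylboration of an aldehyde.

What is the first molecule? It holds a five-membered ring of one boron, two oxygens and two carbons. Outside that ring, the boron atom B7 carries an allyl group: C3 is the methylene end bonded to boron, C5 is the middle carbon, and C4 is the methylene end double-bonded to C5. And the second molecule? It is an aldehyde: C1 carries one hydrogen and a double bond to O6, and its remaining bond goes to an oxazole ring, at the ring carbon between the ring oxygen and the ring nitrogen.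

Which bonds are new on the right? You find two: C4-C1 forms, joining the allyl group to the aldehyde carbon, and B7-O6 forms, joining boron to the aldehyde oxygen. Which bond is gone? C3-B7 breaks. What happens to the double bonds? C5-C3 rises to a double bond, C4-C5 drops to a single bond, and O6-C1 drops to a single bond.

What sits at the reacting atoms on the right? C3 is a methylene end of the new double bond, and B7 carries three oxygens. C1 is a stereocentre, drawn with a single configuration.

Energies, geometries and harmonic frequencies alike come from B3LYP-D3(BJ)/def2-SVP, gas phase; each reaction energy is the difference between the separate, relaxed molecules of the two sides: what the product side has, less what the reactant side has; throughout this class two molecules become one; each species counts as an ideal gas at 1 atm, 298.15 K. This step has an electronic reaction energy of -42.5 kcal/mol; in free energy it stands at -24.9 kcal/mol: a correction of +17.6 kcal/mol. The entropy term alone comes to +14.6 kcal/mol: the product is one molecule where two moved and turned freely, and that motion is now vibration; the rest of the correction, +3.0 kcal/mol, is zero-point energy and thermal enthalpy. Whatever the class, over 22,021 computed steps in which two molecules become one, the largest with 28 non-hydrogen atoms, around a median of +18.1 kcal/mol, four in five of the corrections lie from +16.1 kcal/mol to +19.7 kcal/mol; for a similar step of a class not counted here: add 18.1 kcal/mol to its electronic reaction energy; margin 2.0 kcal/mol. That count is mostly of cycloadditions, though, and a whole class of any kind can lie outside its margin, often at about 15 kcal/mol. Within the class, over 98 counted steps, the correction has its median at +16.9 kcal/mol; +15.9 kcal/mol to +18.5 kcal/mol holds four of five; this step's own correction lies inside that range. For a further step of the class: add 16.9 kcal/mol to its electronic reaction energy to obtain the one in free energy; margin 1.6 kcal/mol (how far that range reaches from its median); both margins are on the correction between the two kinds of energy, neither on the level's own error. Here the rule by the count of molecules yields -24.4 kcal/mol and the calculation -24.9 kcal/mol: a gap of 0.5 kcal/mol, inside that rule's margin of 2.0 kcal/mol. The class's rule on this step: -42.5 kcal/mol plus 16.9 kcal/mol gives -25.6 kcal/mol, 0.7 kcal/mol from the computed -24.9 kcal/mol, inside the class's margin of 1.6 kcal/mol; of the two the rule by the count of molecules lands nearer.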